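`CC(C)(C)[C:9]([SiH:6](C)C)=[O:2]>>CC(C)(C)[C:9][O:2][SiH:6](C)C`

`C[SiH:6](C)[C:9](c1ccncc1)=[O:2]>>C[SiH:6](C)[O:2][C:9]c1ccncc1`

Taken from left to right as drawn, the one reaction is a 1,2-shift of silicon from carbon to oxygen in an acylsilane and so is the other.

The tert-butyl member and the 4-pyridyl member have the same three labelled atoms at their reacting centre: Si6, C9 and O2. On the left-hand side of each reaction stands one acylsilane, in which C9 is a carbonyl carbon, double-bonded to O2 and singly bonded to Si6. On the right-hand side stands one molecule again, in which O2 links Si6 to C9, and C9 has two bonded neighbours as drawn: O2 and the varied group. The right-hand side has the new bond Si6-O2. Si6-C9 is lost, and C9-O2 drops to a single bond.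

The one group changed from member to member is the group on C9: tert-butyl in the one, 4-pyridyl in the other. It sits directly on C9, an atom whose bonds change, on both sides of each reaction. It is attached through its central carbon in the tert-butyl member and through the ring carbon para to the ring nitrogen in the 4-pyridyl member. On the left-hand side, C9 stands between this group and Si6. On the right-hand side, C9 and O2 both stand between them.

Only the kind of energy changes; level and medium stay B3LYP-D3(BJ)/def2-SVP and the gas phase; reactants and products keep the structures optimised at B3LYP-D3(BJ)/def2-SVP, where their harmonic frequencies are computed as well; two reaction energies within 1.0 kcal/mol of each other are too close to call; otherwise the more negative one is named as the lower; either member's reaction energy is a difference between the reactant and the product, each at its lowest located minimum: right-hand side less left-hand side; the conditions behind a free energy are an ideal gas at 1 atm for each molecule, and 298.15 K.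

Taken in electronic energy, the reaction energy is 32.6 kcal/mol in the tert-butyl member's case and 31.2 kcal/mol in the 4-pyridyl member's; the two differ by 1.4 kcal/mol, with the 4-pyridyl member the lower.

In free energy the reaction energy of the tert-butyl member is 31.1 kcal/mol and that of the 4-pyridyl member 30.2 kcal/mol; the two differ by 0.9 kcal/mol: too close to call.

The difference, the 4-pyridyl member's reaction energy less the tert-butyl member's, is itself a reaction energy: that of a formal exchange, the 4-pyridyl member's reaction run forwards and the tert-butyl member's run backwards.

As the kind of energy changes, the tert-butyl member's reaction energy shifts by -1.5 kcal/mol, the 4-pyridyl member's by -1.0 kcal/mol: the difference goes from -1.4 kcal/mol to -0.9 kcal/mol, a change of 0.5 kcal/mol.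

For 98 pairs from 80 reactions of the class, signs aside, the median is 0.8 kcal/mol for a reaction energy's shift and 0.4 kcal/mol for a difference's change, and 0.6 kcal/mol bounds the change in eight pairs out of ten; of 47 pairs with a lower member in electronic energy, that member is still the lower in free energy in 41, the other one in none, and the call is too close in 6; that count includes this pair.

For one more pair from the class, the difference in electronic energy serves as the estimate in free energy, to within 0.6 kcal/mol eight times out of ten; in 41 of the 47 ranked pairs the lower member stays the same; for a single reaction energy the median shift is 0.8 kcal/mol, two times the difference's 0.4 kcal/mol or more; the counts compare one setting with the other and give no verdict on the harmonic treatment.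

The rule, applied to this pair, misses by 0.5 kcal/mol, within the 0.6 kcal/mol allowed; the ranking that can be given in electronic energy, with the 4-pyridyl member lower, is too close to call in free energy.

How often such an estimate holds was counted on some computed cases of the class; for further cases it may hold less often.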